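I start where the forecaster started. The forecaster thought of a ring closure in which a four-carbon unit of one molecule would meet a two-carbon unit of the other. Let me fix the names: partner A is `Cl[c:8]1[cH:1][cH:2][cH:6]o1`, which bears C1, C2, C6 and C8, and partner B is `[CH2:3]=[CH:9]C(=O)C(F)(F)F`, which bears C3 and C9. The drawn change is `Cl[c:8]1o[cH:6][cH:2][cH:1]1.O=C(C(F)(F)F)[CH:9]=[CH2:3]>>O=C(C(F)(F)F)[C@@H:9]1[C@@H:6]2O[C@@:8](Cl)([CH:1]=[CH:2]2)[CH2:3]1`. C8 carries the chlorine. C9 carries the trifluoroacetyl group. C3 is a methylene end. Two bonds are new: C8-C3 forms and C6-C9 forms. C1-C2 rises to a double bond, while C8-C1, C2-C6 and C3-C9 each drop to a single bond. I accept that list and move on.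

Now the reasoning toward the guesses. The forecaster reasoned that the trifluoroacetyl group would pull electron density out of the alkene and that C3 would be its most electrophilic carbon. It reasoned that the chlorine on C8 would perturb the ring only mildly. The forecaster judged that this pairing of ends would be short of the best electronic match, so it expected an uneven closure without an extreme gap between the two new bonds. The bond to C3 should be the more advanced one, and C6-C9 should be the longer contact. For the height of the climb, the forecaster argued that the pull of the trifluoroacetyl group would ease the reaction. It thought that the ring's reluctance to give up its cyclic stabilisation and the chlorine would push the other way. The forecaster pictured partial bond formation at the saddle point, which it expected to be neither early nor late.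

Geometry comes next. The reacting atoms form a ring of six atoms at the saddle point, exo, with the enone s-cis. I take the chlorine-bearing end. The optimised saddle point has C8-C3 at 1.93 Å at the transition state. The forecast of 2.18 Å for C8-C3 was 0.25 Å too long. On to the other end, where the same structure shows C6-C9 at 2.46 Å. For this contact, the forecast of 2.40 Å for C6-C9 was 0.06 Å too short, which counts as a hit.

How far have the two bonds come? I need a convention here: charges are IAO charges and bond orders are Wiberg bond orders in the IAO basis, at B3LYP-D3(BJ)/def2-SVP. On that scale, C8-C3 stands at 56% of its change in bond order at the transition state, and C6-C9 stands at 27% of its change in bond order. One figure for both helps me: on average the two forming bonds stand at 42% of their change in bond order. The place of the saddle point on the path: the blind forecast that the transition state would be central holds: this is a central transition state.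

Now the cost of the shapes. A word on the energies: unless something else is named, an energy here is an electronic energy at ωB97M-V/def2-TZVP on geometries from B3LYP-D3(BJ)/def2-SVP in the gas phase, and a barrier is counted from the separated molecules. Bending the ring takes 19.7 kcal/mol of electronic energy to distort partner A into its transition-state shape at B3LYP-D3(BJ)/def2-SVP in the gas phase. The alkene needs 11.9 kcal/mol of electronic energy to distort partner B into its transition-state shape at B3LYP-D3(BJ)/def2-SVP in the gas phase. Against these stands an electronic interaction energy of -21.3 kcal/mol between the two distorted partners at the transition state at B3LYP-D3(BJ)/def2-SVP in the gas phase.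

What remains is the barrier itself. I want the spread of methods in view, so I take them in one go: on the geometries optimised at B3LYP-D3(BJ)/def2-SVP, the saddle point's and those of the minima on both sides, the barrier in electronic energy above the separated molecules in the gas phase comes to 10.2 kcal/mol at B3LYP-D3(BJ)/def2-SVP, 18.4 kcal/mol at B3LYP/6-31G(d), 14.3 kcal/mol at B3LYP-D3(BJ)/def2-TZVP, 11.8 kcal/mol at M06-2X/6-31G(d) and 15.3 kcal/mol at ωB97M-V/def2-TZVP. On that closing value, the blind forecast of 14.0 kcal/mol for the barrier in electronic energy above the separated molecules at ωB97M-V/def2-TZVP//B3LYP-D3(BJ)/def2-SVP in the gas phase was 1.3 kcal/mol too low, which counts as a hit.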